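Question: in the step `CC[S:1]([CH2:9][CH3:6])=[N:5]C(=O)c1cccc(Cl)c1>>[CH2:6]=[CH2:9].CC[S:1][NH:5]C(=O)c1cccc(Cl)c1`, which bonds change, what stands on each side, and how does this step stand within its class?

Answer: H6-N5 has to be made, and H6-C6 and C9-S1 have to be broken. As drawn, from left to right, this step is a syn elimination of a sulfilimine over five centres, the nitrogen taking the beta hydrogen, giving an alkene and a sulfenamide.

On the left stands one molecule, the sulfilimine. Its sulfur, S1, carries two ethyl groups and is drawn with a double bond to N5. One of these ethyl groups is the reacting one: C9 is its methylene carbon, bonded to S1, and C6 is its methyl carbon, which bears H6 among its three hydrogens. N5 carries a benzoyl group, whose carbonyl carbon is bonded directly to N5 and whose benzene ring has a chlorine meta to that carbonyl carbon.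

On the right stand two molecules. One is ethene, whose two carbons are C6 and C9, each with two hydrogens, and in it C6-C9 rises to a double bond. The other is the sulfenamide, in which S1 carries one ethyl group and is joined to N5 by a single bond. H6 passes from C6 to N5, whose three neighbours on this side are H6, S1 and the carbonyl carbon of the benzoyl group. No atom on either side is drawn with a formal charge.

The comparison is of electronic energies in the gas phase; one set of geometries, optimised at B3LYP-D3(BJ)/def2-SVP, serves both levels; a reaction energy is the difference between the separate, relaxed molecules of the two sides. This step's reaction energy reads 2.5 kcal/mol at B3LYP-D3(BJ)/def2-SVP and 6.5 kcal/mol at ωB97M-V/def2-TZVP: the reaction energy shifts by +4.0 kcal/mol. Among the 95 steps counted for this class, the same change of level shifts the reaction energy by +4.6 kcal/mol in the median, by +3.8 kcal/mol to +5.8 kcal/mol in eight of ten; among those counted, this step lies inside that span. With a further step of this class in hand, the class's rule gives that step's reaction energy at ωB97M-V/def2-TZVP as the one at B3LYP-D3(BJ)/def2-SVP plus 4.6 kcal/mol, with a margin of 1.2 kcal/mol, that span's farthest reach from its median; such a margin covers the move from one level to the other and says nothing of the error left at the second. On this step: 2.5 kcal/mol plus 4.6 kcal/mol gives 7.1 kcal/mol, against 6.5 kcal/mol at ωB97M-V/def2-TZVP, a gap of 0.6 kcal/mol, inside the margin; taken over unchanged, the value at B3LYP-D3(BJ)/def2-SVP would lie 4.0 kcal/mol from the one at ωB97M-V/def2-TZVP.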